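`C[C:1]([CH3:7])=[C:5](C)[CH-:4][N+:6]#[C:10]c1ccoc1>>C[C:1](=[CH2:7])/[C:5](C)=[CH:4]\[N:6]=[CH:10]\c1ccoc1`

`C[C:1]([CH3:7])=[C:5](C)[CH-:4][N+:6]#[C:10]C#N>>C[C:1](=[CH2:7])/[C:5](C)=[CH:4]\[N:6]=[CH:10]\C#N`

The pair shown is made of two reactions of a single class: each time, from left to right as drawn, a [1,6] shift of hydrogen from a methyl group, cis to the dipole on the far carbon of the vinyl group, to the nitrile carbon of a C-vinyl nitrile ylide, giving a 2-azatriene.

The single change between the two structures: the group on C10, a 3-furyl ring in the 3-furyl member and a cyano group in the cyano member. Each left-hand side is one molecule, a nitrile ylide: C1 carries a methyl group and the methyl carbon C7, which holds H7; C1 is double-bonded to C5; C5 carries a methyl group and C4; C4 is bonded to N6, and N6 to C10 by a triple bond. Formal charges stand on the left-hand side, minus on C4 and plus on N6. Each right-hand side is one molecule too, a neutral azatriene. Both members share the bond changes. The new bond is H7-C10, and H7-C7 breaks. C7-C1 rises to a double bond, C5-C4 rises to a double bond, and C1-C5 drops to a single bond. The nitrogen-carbon triple bond is a double bond on the right-hand side. The changed group sits directly on C10, an atom whose bonds change, on both sides. In the 3-furyl member C10 is bonded to a carbon of the five-membered furan ring, in the cyano member to the cyano carbon.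

Reaction energies are ranked with their signs, the more negative being the lower, and not ranked at 1.0 kcal/mol or less apart; what is compared throughout is the electronic reaction energy in the gas phase; the structures of reactants and products were optimised once, at B3LYP-D3(BJ)/def2-SVP, and both levels use them; one definition serves both members: right-hand side less left-hand side, taken between the reactant and the product, each at its lowest located minimum.

At B3LYP-D3(BJ)/def2-SVP, -25.6 kcal/mol is computed as the reaction energy of the 3-furyl member, -20.3 kcal/mol as that of the cyano member, so that the 3-furyl member lies 5.3 kcal/mol lower.

The 3-furyl member has a reaction energy of -28.8 kcal/mol at ωB97M-V/def2-TZVP, the cyano member one of -24.3 kcal/mol; the 3-furyl member's reaction energy is the lower of the two, by 4.5 kcal/mol.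

Subtracting the 3-furyl member's reaction energy from the cyano member's gives the energy of a formal exchange: the cyano member's reaction forwards, the 3-furyl member's backwards.

As the level changes, the 3-furyl member's reaction energy shifts by -3.2 kcal/mol, the cyano member's by -4.0 kcal/mol; the difference between the two changes by 0.8 kcal/mol, from +5.3 kcal/mol to +4.5 kcal/mol.

The count for this class covers 123 pairs built from 113 reactions: one reaction energy shifts by 3.7 kcal/mol and a pair's difference by 0.7 kcal/mol (median sizes); in eight pairs out of ten the difference changes by 1.2 kcal/mol at most; a lower member can be named at B3LYP-D3(BJ)/def2-SVP in 88 pairs: at ωB97M-V/def2-TZVP the same member is lower in 69, the other in none, and the call is too close in 19; this pair is one of the pairs counted for the class.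

For a pair of the class that was not counted, the difference at ωB97M-V/def2-TZVP can be put equal to the one at B3LYP-D3(BJ)/def2-SVP, a rule that is off by 1.2 kcal/mol or less eight times out of ten; in 69 of the 88 ranked pairs the lower member stays the same; one reaction energy alone shifts by 3.7 kcal/mol in the median, at least double the 0.7 kcal/mol of a difference; whether either level is right in itself, these counts do not say.

This pair's own difference changes by 0.8 kcal/mol between the two settings, within the rule's 1.2 kcal/mol; at B3LYP-D3(BJ)/def2-SVP as at ωB97M-V/def2-TZVP, the lower reaction energy belongs to the 3-furyl member.

How often such an estimate holds was counted on some computed cases of the class; for further cases it may hold less often.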